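How high is the barrier this ring has to climb? We turn to the drawing.

`[OH:8][C@H:11]1[C@H:10]([OH:3])[C@@H:2]([CH2:6]O)[O:12][C@@H:9]([O:1]Cc2cc(O)ccc2)[C@@H:7]1[NH:4]C(C)=O`

We read the moving part straight off it: the ring C7-C9-O12-C2-C10-C11, with O12 as its only oxygen. The step is a tetrahydropyran ring moving out of its chair. Around the ring we count an acetamido group through N4 on C7, a benzyl arm through O1 on C9 that ends in a phenol ring, a hydroxymethyl group through C6 on C2, and hydroxyl groups O3 on C10 and O8 on C11. OrbMol v2 (a neural network potential) yielded energies and geometries. N4 on C7 is equatorial, O1 on C9 is equatorial, C6 on C2 is equatorial, O3 on C10 is equatorial and O8 on C11 is equatorial in the starting chair. A chair stands at the start and a boat-like form at the end.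

The forecaster reasoned that the start was the best arrangement this ring could have, with every substituent equatorial, so every non-chair form had to pay. Leaving the chair forced the torsions around the ring toward eclipsing and tipped N4, O1 and O8 toward axial or flagpole positions. The ring oxygen O12 carried no hydrogens and its bonds flexed easily, which softened the cost, and O1 on C9 gained some stabilisation as it swung toward axial. In the gas phase the forecaster gave great weight to the relay of hydroxyl contacts around the ring, strained in the chair and open to replacement in a twist-boat by straighter hydrogen bonds, for example between the amide carbonyl and a hydroxyl. The floppy benzyl arm was judged to add only a little contact. The passage was pictured as a half-chair or envelope where eclipsing peaked before the hydrogen bonds reformed, which put the barrier on the tall side, and the end form was thought to win back part of that cost.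

The potential was trained to match ωB97M-V in def2-TZVPD. Now we follow the ring along its path. C11-O8 turns as well on the way. At the transition state the total pucker of the ring comes to 0.57 Å; it is 0.58 Å in the chair and 0.74 Å in the boat-like form. Values are gas-phase electronic energy, measured from the starting form. Our answer to the opening question is a 7.6 kcal/mol barrier. The barrier rests on a single initial conformer. The guess for the barrier, 10.5 kcal/mol, came out 2.9 kcal/mol too high. The second minimum sits 5.0 kcal/mol above the first, and we read off a return barrier of 2.6 kcal/mol. For end minus start the guess stood at 6.0 kcal/mol, 1.0 kcal/mol too high. The other chair lies beyond this step and was left out.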